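I start with what is drawn: `Br/[CH:3]=[CH:4]/[CH:8]=[CH2:7].c1cncc(C[CH:2]=[O:1])c1>>Br[C@H:3]1[CH:4]=[CH:8][CH2:7][O:1][C@H:2]1Cc1cccnc1`. The diene `[CH2:7]=[CH:8]/[CH:4]=[CH:3]/Br` carries bromine on C3, a reacting atom, and C7 is its bare methylene end. The aldehyde `[O:1]=[CH:2]Cc1cccnc1` brings C2 and O1 as its carbonyl. I count the new bonds: C3-C2 forms and C7-O1 forms. The product ring has six atoms: C3, C4, C8, C7, O1 and C2. Next I look at what sits on C2. It carries a methylene, and the 3-pyridyl ring hangs on that methylene. In the other member the aldehyde is `CN(C)C(=O)C[CH:2]=[O:1]`, and the dimethylcarbamoyl group takes the same place. The diene stays as it is. I have one change, and it stands on no reacting atom; it is one carbon away from C2.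

The forecaster reasoned that the amide carbonyl would pull on C2 harder than the 3-pyridyl ring would. It expected this pull to lower the empty orbital of the aldehyde. It thought the 3-pyridyl ring might recover some ground through dispersion. It concluded that the dimethylcarbamoyl member would have the lower barrier, and it guessed a figure for the gap.

Unless something else is named, barriers are counted from the separated molecules and given in electronic energy, in the gas phase, at ωB97M-V/def2-TZVP//B3LYP-D3(BJ)/def2-SVP. Each member's transition state is the endo one; the exo paths are not compared here. On the order of the two members, the blind forecast that the dimethylcarbamoyl member would have the lower barrier does not hold: the barrier in electronic energy above the separated molecules at ωB97M-V/def2-TZVP//B3LYP-D3(BJ)/def2-SVP in the gas phase for the dimethylcarbamoyl member, 25.1 kcal/mol, is higher than that for the 3-pyridyl member, 22.7 kcal/mol. The blind forecast of 1.2 kcal/mol for the gap by which the dimethylcarbamoyl member would lie below the other, both barriers taken in electronic energy above the separated molecules at ωB97M-V/def2-TZVP//B3LYP-D3(BJ)/def2-SVP in the gas phase, came out 3.6 kcal/mol too large. I write down the difference I carry forward: the barrier in electronic energy above the separated molecules at ωB97M-V/def2-TZVP//B3LYP-D3(BJ)/def2-SVP in the gas phase of the 3-pyridyl member lies 2.4 kcal/mol below that of the dimethylcarbamoyl member.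

Now I go to the transition states. C2 is the reacting atom next to the methylene that carries the change. I ask about C3-C2, then C7-O1, then the charges on their atoms. I fix my terms here: by bond order is meant the Wiberg bond order in the IAO basis, by charge the IAO charge, at B3LYP-D3(BJ)/def2-SVP. The two members are about the same in the mean share of their change in bond order that the two forming bonds have made, the charge on C3, the charge on C7, the charge on C2, the charge on O1 and the synchronicity, all at the transition state. I place both on the path too: the transition state is central in both members.

Then I go to the end of the step. In the drawn product C2-O1 is a single bond, and C3-C4 and C8-C7 are single as well. C4-C8 is now the double bond of the ring. I compare the two products: the reaction energy in electronic energy between the separate, relaxed molecules of the two sides at ωB97M-V/def2-TZVP//B3LYP-D3(BJ)/def2-SVP in the gas phase for the dimethylcarbamoyl member, -31.7 kcal/mol, is lower than that for the 3-pyridyl member, -30.5 kcal/mol. I finish with one further pair of barriers: the barrier in electronic energy above the separated molecules at B3LYP-D3(BJ)/def2-SVP in the gas phase for the 3-pyridyl member, 16.1 kcal/mol, is lower than that for the dimethylcarbamoyl member, 19.5 kcal/mol.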